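`[H]/N=C1\C[N:6]=[CH:9]N1`

Let us circle the ring of three atoms in which the bonds change at the saddle point: N6, C9 and H9. We draw the starting molecule, `[H]/N=C1\C[N:6]=[CH:9]N1`, a five-membered ring that carries an imine group outside the ring. In it C9 bears H9 and is drawn with a double bond to N6, and N6 has no hydrogen of its own. In `[H]/N=C1\C[NH+:6]=[C-:9]N1`, the former H9 sits on N6, N6 carries a formal positive charge and C9 a formal negative one. Reading one drawing against the other, C9-H9 breaks and N6-H9 forms, and the hydrogen passes between two atoms that are themselves bonded. That is the whole step as drawn: `[H]/N=C1\C[N:6]=[CH:9]N1>>[H]/N=C1\C[NH+:6]=[C-:9]N1`.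

The saddle point and the minima on either side of it are optimised at B3LYP-D3(BJ)/def2-SVP, and every other level we write on the board is a single point on those geometries. What do we want to know? How high is the climb for this hydrogen shift, and how far does the number depend on the level that we name with it?

Before any energy goes on the board we fix our convention: energies are given in electronic energy at B3LYP-D3(BJ)/def2-SVP in the gas phase, unless something else is named, and a barrier is counted from the minimum at the reactant end of the path.

We take the shifts before the barriers themselves, beginning with the level whose name stands next to the geometry's own. Set against B3LYP-D3(BJ)/def2-SVP, B3LYP/def2-SVP//B3LYP-D3(BJ)/def2-SVP moves the barrier, counted from the minimum at the reactant end of the path, by 0.1 kcal/mol, which counts as about the same, both in electronic energy in the gas phase. Then we turn to the remaining level. Set against B3LYP-D3(BJ)/def2-SVP, ωB97M-V/def2-TZVP//B3LYP-D3(BJ)/def2-SVP lowers the barrier, counted from the minimum at the reactant end of the path, by 1.6 kcal/mol, both in electronic energy in the gas phase.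

Now we write the barriers themselves beside our little triangle, keeping the levels in that order. In the calculation, on the geometries optimised at B3LYP-D3(BJ)/def2-SVP, the saddle point's and those of the minima on both sides, the barrier in electronic energy above the minimum at the reactant end of the path in the gas phase comes to 70.1 kcal/mol at B3LYP-D3(BJ)/def2-SVP, 70.0 kcal/mol at B3LYP/def2-SVP and 68.5 kcal/mol at ωB97M-V/def2-TZVP.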